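`C=[CH2:4].[H]/N=[C:9](\N)[N:5](N)N`

The bonds to be made are C9-H4 and N5-C4, and those to be broken are C4-H4 and N5-C9, in the reaction `C=[CH2:4].[H]/N=[C:9](\N)[N:5](N)N>>[H]/N=[CH:9]\N.C=[CH:4][N:5](N)N`. What changes in this step is this: a carbon-hydrogen bond forms, a carbon-nitrogen bond forms, a carbon-hydrogen bond breaks and a carbon-nitrogen bond breaks; the class of this step holds steps that start from two molecules, taken from a public data set and computed anew, that share one pattern of such changes with it. Membership goes by the changing bonds and by which of them share an atom, not by what else the molecules bear; the largest member has 9 non-hydrogen atoms. One molecule is ethene, in which C4 is doubly bonded to a methylene carbon and carries H4 and one further hydrogen. The other molecule has C9 at its centre, a carbon with three nitrogens around it: a doubly bonded imine nitrogen that carries one hydrogen, an amino group, and N5. N5 carries no hydrogen of its own; besides C9 its neighbours are two amino groups, each attached through a nitrogen-nitrogen bond. Neither molecule carries a formal charge, and neither holds a ring as drawn. At the saddle point C4, H4, C9 and N5 form a ring of four atoms, with H4 the one hydrogen among them. New in the products are a hydrogen on C9, which now bears that hydrogen, the imine nitrogen and the amino group and makes up formamidine, and an ethenyl group on N5, which now bears C4 and two amino groups. The geometries come from B3LYP-D3(BJ)/def2-SVP; the barriers, electronic energies in the gas phase, count from the separated molecules. The barrier of this step: 87.5 kcal/mol at B3LYP/def2-SVP; 80.8 kcal/mol at B3LYP-D3(BJ)/def2-SVP; the move, -6.7 kcal/mol. Among the 60 steps of its class computed alike the median move is -6.4 kcal/mol; between -8.8 kcal/mol and -4.9 kcal/mol lie eight of ten: this step lies inside that span. For a next step computed alike expect the barrier at B3LYP-D3(BJ)/def2-SVP within 2.4 kcal/mol of its barrier at B3LYP/def2-SVP plus the class's median: of the steps counted, eight of ten or more bear that out. This step itself: 87.5 kcal/mol at B3LYP/def2-SVP against 80.8 kcal/mol at B3LYP-D3(BJ)/def2-SVP, 6.7 kcal/mol apart; with the median added 81.1 kcal/mol, 0.3 kcal/mol apart: within the allowance. This step is one of the 60 steps counted.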